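`C[Si](C)(C)[C:7]1=[CH:1][CH2:9][CH2:8]1>>C[Si](C)(C)[C:7]([CH:1]=[CH2:9])=[CH2:8]`

`CC(C)(C)[C:7]1=[CH:1][CH2:9][CH2:8]1>>CC(C)(C)[C:7]([CH:1]=[CH2:9])=[CH2:8]`

The two reactions shown share their class: either one, taken from left to right as drawn, is an electrocyclic ring opening of a cyclobutene.

One group separates the two reactions: the trimethylsilyl member carries a trimethylsilyl group at the place where the tert-butyl member carries a tert-butyl group. On the left-hand side of each reaction stands a four-membered carbon ring, closed by C7, C1, C9 and C8, with its double bond between C7 and C1. On the right-hand side stands an open-chain diene, its four carbons running C8, C7, C1, C9. The C9-C8 bond breaks, and that opens the ring. C1-C7 drops to a single bond. C9-C1 rises to a double bond. C7-C8 rises to a double bond. The changed group sits on C7 on both sides, directly on an atom whose bonds change: a ring carbon of the double bond on the left, an inner carbon of the chain on the right.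

One definition serves both members: right-hand side less left-hand side, taken between the reactant and the product, each at its lowest located minimum; lower means more negative or less positive, and a lower member is named only where the two differ by more than 1.0 kcal/mol; the reaction energies compared are electronic ones, for the gas phase; reactants and products keep the structures optimised at B3LYP-D3(BJ)/def2-SVP, at whichever level their energy is computed.

The trimethylsilyl member's reaction energy at B3LYP-D3(BJ)/def2-SVP amounts to -9.1 kcal/mol, the tert-butyl member's to -4.6 kcal/mol: a difference of 4.5 kcal/mol, and the trimethylsilyl member lies lower.

At ωB97M-V/def2-TZVP the reaction energy of the trimethylsilyl member is -6.5 kcal/mol and that of the tert-butyl member -3.3 kcal/mol, so that the trimethylsilyl member lies 3.2 kcal/mol lower.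

Run the tert-butyl member's reaction forwards and the trimethylsilyl member's backwards, on paper: the energy of that exchange is the tert-butyl member's reaction energy less the trimethylsilyl member's.

From B3LYP-D3(BJ)/def2-SVP to ωB97M-V/def2-TZVP, +2.6 kcal/mol is the shift of the trimethylsilyl member's reaction energy and +1.3 kcal/mol that of the tert-butyl member's; that takes the difference from +4.5 kcal/mol to +3.2 kcal/mol: a change of 1.3 kcal/mol.

From 120 reactions of this class 177 pairs were formed and counted: by size, reaction energies shift by 3.1 kcal/mol in the median and differences change by 0.7 kcal/mol; eight in ten differences change by no more than 1.6 kcal/mol; for the 114 pairs that can be ranked at B3LYP-D3(BJ)/def2-SVP, the ranking at ωB97M-V/def2-TZVP is the same in 95, reversed in none and too close to call in 19; this pair is part of that count.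

For a pair of the class that was not counted, carry the difference at B3LYP-D3(BJ)/def2-SVP over unchanged; eight times out of ten the difference at ωB97M-V/def2-TZVP lies within 1.6 kcal/mol of that; of the 114 ranked pairs the ranking survives in 95; one reaction energy alone shifts by 3.1 kcal/mol in the median, at least double the 0.7 kcal/mol of a difference; the accuracy of either level is not what these counts test.

This pair's own difference changes by 1.3 kcal/mol between the two settings, within the rule's 1.6 kcal/mol; at B3LYP-D3(BJ)/def2-SVP as at ωB97M-V/def2-TZVP, the lower reaction energy belongs to the trimethylsilyl member.

How often such an estimate holds was counted on some computed cases of the class; for further cases it may hold less often.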